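Which bonds have to be made and broken in `O=C(C(F)(F)F)/[CH:4]=[CH:5]/[CH:2]=[CH:8]\[CH:7]=[CH2:9]>>O=C(C(F)(F)F)[C@H:4]1[CH2:9][CH:7]=[CH:8][CH:2]=[CH:5]1`? As drawn, from left to right, this step is a 6 pi electrocyclic ring closure.

C9-C4 forms, and it is the one new sigma bond of the step. No bond breaks: every other change is a change of bond order. C5-C4 drops to a single bond. C8-C2 drops to a single bond. C9-C7 drops to a single bond. C2-C5 rises to a double bond. C7-C8 rises to a double bond.

What carries these changes in the reactant? `[CH2:9]=[CH:7]/[CH:8]=[CH:2]\[CH:5]=[CH:4]\C(=O)C(F)(F)F` is an open chain of six carbons, running C4, C5, C2, C8, C7, C9, in which three double bonds alternate with two single bonds. The central double bond, C8-C2, is drawn cis, with C5 and C7 on the same side. The double bond C5-C4 is drawn trans, with C2 and the carbonyl carbon on opposite sides.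

What sits at the two atoms that join? C9 is an unsubstituted methylene end with two hydrogens. C4 bears one hydrogen and a trifluoroacetyl group, a ketone carbonyl carrying a trifluoromethyl group. No bond of that group stands among the changes. C5, C2, C8 and C7 each bear one hydrogen.

What is new in the product? `O=C([C@@H:4]1[CH:5]=[CH:2][CH:8]=[CH:7][CH2:9]1)C(F)(F)F` has an all-carbon six-membered ring, a cyclohexadiene closed by C9-C4. C9 is now a ring methylene. C4 is now a ring carbon bearing hydrogen and the trifluoroacetyl group, and it is drawn as a stereocentre of one configuration.

On geometries from B3LYP-D3(BJ)/def2-SVP throughout: electronic energies in the gas phase, with barriers from the reactant at its lowest located minimum. This step's barrier reads 27.5 kcal/mol at B3LYP-D3(BJ)/def2-SVP and 29.5 kcal/mol at ωB97M-V/def2-TZVP, a move by +2.0 kcal/mol. For that change the class's median is +1.8 kcal/mol over 171 steps computed alike; eight of ten lie between +1.0 kcal/mol and +3.1 kcal/mol; this step lies inside that span. A next step of this class computed alike: its barrier at B3LYP-D3(BJ)/def2-SVP plus the class's median, give or take 1.3 kcal/mol, is what to expect at ωB97M-V/def2-TZVP: it held in eight of ten or more of these steps. For this step too the sum came within the allowance: 29.3 kcal/mol, 0.2 kcal/mol from its barrier at ωB97M-V/def2-TZVP.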